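What can we say about this barrier before anything is computed for this molecule? Let us start with the drawing. The reactant is `N#C[C@@H]1[NH:5]C[CH2:3]1`, a ring of four atoms, three carbons and the nitrogen N5, with a cyano group on the carbon that sits between N5 and C3. The product is `N#C[C@@H]1[NH2+:5]C[CH-:3]1`. We compare the two drawings atom by atom. H3 starts on C3 and ends on N5. C3-H3 breaks, and N5-H3 forms. N5 then carries two hydrogens and a formal positive charge, while C3 keeps one hydrogen and takes a formal negative charge. The skeleton stays as drawn, and so does the cyano group. N5 and C3 are joined to the same carbon, and the reacting atoms form a ring of four atoms at the transition state.

Now we look for relatives. What do the members share?

What makes these reactions one class: N5-H3 forms, and C3-H3 breaks; one reactant molecule; the data set of Grambow, Pattanaik and Green, computed anew at B3LYP-D3(BJ)/def2-SVP. Nothing else is shared by rule. The numbers of the class are counted over 52 of the reactions of this class from the data set of Grambow, Pattanaik and Green that we have computed anew, drawn by lot, each with a path of our own that joins its two ends.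

Before we write an energy on the board we fix the convention: what follows is electronic energy at ωB97M-V/def2-TZVP on geometries from B3LYP-D3(BJ)/def2-SVP in the gas phase wherever nothing else is named, with each barrier counted from the minimum at the reactant end of the path. Where does the middle of that collection lie? Over those reactions the count gives a median barrier of the class of 75.6 kcal/mol in electronic energy above the minimum at the reactant end of the path. That median is our anchor. Toward the bottom of the spread we find a 10th-percentile barrier of the class of 66.1 kcal/mol. For the energy change from end to end, the same count has a median reaction energy of the class of 49.7 kcal/mol in electronic energy.

What does the card say for our own molecule, and how far off is it? Here the class card's estimate of 75.5 kcal/mol for the barrier in electronic energy above the minimum at the reactant end of the path at ωB97M-V/def2-TZVP//B3LYP-D3(BJ)/def2-SVP in the gas phase, made without this reaction, came out 4.1 kcal/mol too low. How good is such a figure across the collection? The check on the card itself yields a mean absolute error of 7.1 kcal/mol for the card's own estimate of the barrier in electronic energy (the median of the other members), each member left out in turn.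

Then the molecule's own numbers. For the hydrogen shift in our azetidine the calculation finds a barrier of 79.6 kcal/mol in electronic energy above the minimum at the reactant end of the path at ωB97M-V/def2-TZVP//B3LYP-D3(BJ)/def2-SVP in the gas phase. The charge-separated product comes with a reaction energy of 69.1 kcal/mol in electronic energy between the minima at the two ends of the path at ωB97M-V/def2-TZVP//B3LYP-D3(BJ)/def2-SVP in the gas phase. Where on the path does the saddle point sit? By the computed path, this is a late transition state.

Now the geometry, and we take the two bonds one at a time. How long is the nitrogen-hydrogen contact among the relatives? The spread runs between a 10th-percentile N5-H3 length of 1.14 Å at the transition states of the class and a 90th-percentile N5-H3 length of 1.27 Å. For our case, the class card's estimate of 1.18 Å for N5-H3 at the transition state, made without this reaction, came out 0.01 Å too short. The carbon-hydrogen bond is the other question. At the upper end the collection has a 90th-percentile C3-H3 length of 1.60 Å at the transition states of the class. For this bond, the class card's estimate of 1.39 Å for C3-H3 at the transition state, made without this reaction, came out 0.27 Å too short. The optimised saddle point of our molecule itself has lengths of 1.19 Å for N5-H3 and 1.66 Å for C3-H3 at the transition state.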